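`CCC[C:7]#[N+:2][S-:5].CS[CH:3]=[CH2:8]>>CCC[C:7]1=[N:2][S:5][CH2:8][C@@H:3]1SC`

`Fc1ccccc1[C:7]#[N+:2][S-:5].CS[CH:3]=[CH2:8]>>CS[C@@H:3]1[C:7](c2ccccc2F)=[N:2][S:5][CH2:8]1`

Each of the two reactions drawn here, read from left to right, is a 1,3-dipolar cycloaddition of a nitrile sulfide to an alkene.

The group on C7 is the single change between the two structures: the propyl member carries a straight chain of three carbon atoms there, and the 2-fluorophenyl member carries a benzene ring whose fluorine stands on the ring carbon next to the one bonded to C7. C7 is itself a reacting atom, and the varied group sits directly on an atom that gains a bond. In both members the nitrile sulfide is the chain of C7, N2 and S5, with a triple bond between C7 and N2, a formal positive charge on N2 and a formal negative charge on S5. The alkene partner is the same in both: C3 bears a methylthio group, and C8 is a methylene end. Two bonds form, C7-C3 and S5-C8, and no bond breaks as drawn. C3-C8 drops to a single bond, and C7-N2, drawn triple in the nitrile sulfide, is drawn double in the product. Each product holds a five-membered ring of one sulfur, one nitrogen and three carbon atoms. In that ring N2 is bonded to S5, C7 still bears the propyl or 2-fluorophenyl group, and C3 keeps the methylthio group.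

One set of geometries, from B3LYP-D3(BJ)/def2-SVP, serves both levels; no lower barrier is named where the two lie within 1.0 kcal/mol; the zero of both barriers is the separated molecules; electronic energy and the gas phase apply to every barrier here.

For the propyl member the barrier at B3LYP/def2-SVP is 15.8 kcal/mol, for the 2-fluorophenyl member it is 17.4 kcal/mol; the propyl member's is the lower by 1.6 kcal/mol.

At B3LYP-D3(BJ)/def2-SVP the barrier is 5.6 kcal/mol for the propyl member and 6.1 kcal/mol for the 2-fluorophenyl member; at 0.5 kcal/mol apart the two are too close to call.

The propyl member's barrier moves by -10.2 kcal/mol from B3LYP/def2-SVP to B3LYP-D3(BJ)/def2-SVP, the 2-fluorophenyl member's by -11.3 kcal/mol: the gap (the 2-fluorophenyl member's barrier less the propyl member's) goes from +1.6 kcal/mol to +0.5 kcal/mol and so moves by 1.1 kcal/mol.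

For the 522 pairs counted in this class, which 364 reactions make up, a single barrier moves by a median of 9.3 kcal/mol, the gap of a pair by a median of 0.6 kcal/mol, signs left aside; eight of ten gaps stay within 1.8 kcal/mol; counted over the 317 pairs whose gap is called at B3LYP/def2-SVP: the same order at B3LYP-D3(BJ)/def2-SVP in 227, the other order in 8, too close to call in 82; this pair is one of those counted.

Should a further pair of this class come up, the gap at B3LYP-D3(BJ)/def2-SVP is usually found within 1.8 kcal/mol of the gap at B3LYP/def2-SVP; against a gap's 0.6 kcal/mol, a barrier's own median move is 9.3 kcal/mol: twice as much or more; these numbers leave aside how near either level comes to the truth.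

With 1.1 kcal/mol, the move of this pair's gap lies within the allowance of 1.8 kcal/mol; the propyl member has the lower barrier at B3LYP/def2-SVP; at B3LYP-D3(BJ)/def2-SVP the two are too close to call.

How often such an estimate holds was counted on some computed cases of the class; for further cases it may hold less often.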